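Put this step on the board with me: `C[CH:1]=[C:9]=O.C1C[CH:5]=[CH:7]1>>C[C@H:1]1[C:9](=O)[C@H:7]2CC[C@@H:5]12`. What sits on the reacting atoms? Start with the molecule on the left, `C[CH:1]=[C:9]=O`. Its C1 carries a methyl group and one hydrogen, and a double bond joins it to C9. And C9? It carries no hydrogen and no carbon group of its own: beside its double bond to C1 it has only a double bond to the oxygen, so the oxygen stands right next to the reacting atoms. Now the partner, `C1C[CH:5]=[CH:7]1`. You are looking at a four-membered ring with one double bond and two methylene groups. Its reacting atoms, C5 and C7, each carry one hydrogen and one ring methylene group, and those two methylene groups are bonded to each other. The one methyl group of the whole step stands on C1.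

The step drawn here, read from left to right, is a [2+2] cycloaddition of a ketene with an alkene to a cyclobutanone.

What changes, then, and between which atoms? Two bonds form. The methyl-bearing ketene carbon C1 bonds to C5, and C1-C5 is a new bond. The central ketene carbon C9 bonds to C7, and C9-C7 is a new bond. These two links join C1, C9, C7 and C5 into a ring. Two drawn double bonds change as well: C1-C9 drops to a single bond, and C7-C5 drops to a single bond. And the oxygen? It stays on C9 through its double bond, and C9 becomes the carbonyl carbon of the product, `C[C@H:1]1[C:9](=O)[C@H:7]2CC[C@@H:5]12`.

Read that product around the carbonyl. C9 has C1 and C7 as its carbon neighbours. C1 keeps its methyl group and its hydrogen, and it now has C5 as a neighbour. C7 and C5 keep their hydrogens and the two methylene groups that link them. How many rings does the product hold? It holds two four-membered rings that share one edge: the old ring of the alkene and the new ring of the ketone. The shared edge is C7-C5. Three carbons are drawn as stereocentres: C1, C7 and C5.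

How far a bond has come means the share that it has made of its change in Wiberg bond order between the path's two ends; energies are electronic, at B3LYP-D3(BJ)/def2-SVP, in the gas phase, counted from the complex of the two partners. The barrier comes to 32.8 kcal/mol, the reaction energy to -28.7 kcal/mol. The saddle point has C1-C5 at 2.72 Å (bond order 0.25) and C9-C7 at 1.76 Å (bond order 0.60). There the two forming bonds have come 45% of their way on the mean; in its class, 53 steps computed alike, the median is 41% and eight of ten lie between 26% and 49%: this step lies inside that span. Cut in two at their median reaction energy, -28.4 kcal/mol, these steps part so: the more downhill half has its saddle points at a median of 30%, the other half at 47%: in this class the bonds have come less far at the saddle points of the more downhill steps; this step is of the more downhill half. Its class beside two others computed alike, in the order of their median reaction energies; each gives that median and the median of how far the bonds have come at the saddle points: a retro-Diels-Alder loss of dinitrogen from the bicyclic adduct of an azine and an alkene, 196 steps: -35.2 kcal/mol, 39%; this step's class, 53 steps: -28.4 kcal/mol, 41%; a Nazarov cyclisation, 34 steps: -2.8 kcal/mol, 45%. In 0 of every 100 steps of this step's class the bond that stands in C1-C5's place is further along at the saddle point than the one in C9-C7's, in 100 the other way round; in 0 the two are level or no call can be made; in this step C9-C7 is the further along.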